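`CC(C)C[S@:8]([CH2:6][CH:9]=[CH2:3])=[O:7]`

An isobutyl group, an oxygen and an allyl chain sit on the sulfur S8 of the reactant in `CC(C)C[S@:8]([CH2:6][CH:9]=[CH2:3])=[O:7]>>CC(C)C[S:8][O:7][CH2:3][CH:9]=[CH2:6]`. The step drawn here, read from left to right, is a [2,3]-sigmatropic rearrangement of an allylic sulfoxide or selenoxide (the Mislow-Evans type).

What does each reacting atom carry in the reactant? S8 bears O7 by a double bond, the allyl chain through C6, and the isobutyl group through that group's methylene carbon. S8 is drawn as a stereocentre. O7 is a terminal oxygen and bears nothing else. C6 is a methylene carbon between S8 and C9. C9 bears one hydrogen and is joined to C3 by the double bond. C3 is the terminal methylene end of that double bond. The allyl chain carries hydrogen alone at all three of its carbons. The two methyl groups of the isobutyl group stand on the carbon next to its methylene carbon, and the whole isobutyl group lies outside the bonds that change.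

Which bonds change? C3-O7 forms and C6-S8 breaks. C3-C9 drops to a single bond, C9-C6 rises to a double bond, and S8-O7 drops to a single bond.

What is new in the product? Its linkage between sulfur and carbon runs through oxygen: O7 now bears S8 and C3, each by a single bond, in the sulfenate ester `[CH2:6]=[CH:9][CH2:3][O:7][S:8]CC(C)C`. C3 is now a methylene carbon on oxygen, C6 is the terminal methylene end of the double bond, and S8 bears the isobutyl group and O7.

How are the reacting atoms arranged at the saddle point? There C3, C9, C6, S8 and O7 form a ring of five atoms.

The geometries come from B3LYP-D3(BJ)/def2-SVP; the barriers, electronic energies in the gas phase, count from the reactant at its lowest located minimum. +6.4 kcal/mol: by so much this step's barrier moves from B3LYP-D3(BJ)/def2-SVP, 13.0 kcal/mol, to B3LYP-D3(BJ)/def2-TZVP, 19.4 kcal/mol. The 114 steps of its class computed alike show +5.9 kcal/mol in the median for that change, eight of ten between +2.4 kcal/mol and +7.3 kcal/mol: this step lies inside that span. What to allow for on a next step of this class computed alike: 3.5 kcal/mol around the barrier at B3LYP-D3(BJ)/def2-SVP with the class's median added, as in eight of ten or more of these steps. On this step itself 13.0 kcal/mol with the median added gives 18.9 kcal/mol, 0.5 kcal/mol from the 19.4 kcal/mol at B3LYP-D3(BJ)/def2-TZVP: within that allowance; taken as it is, the barrier at B3LYP-D3(BJ)/def2-SVP misses that at B3LYP-D3(BJ)/def2-TZVP by 6.4 kcal/mol; this step is itself among the 114 steps counted.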